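The groups on the reacting atoms stand in the drawing: `c1csc([C:2]#[N+:5][O-:6])c1.CC(=O)[C:3](C)=[CH2:1]>>CC(=O)[C@:3]1(C)[O:6][N:5]=[C:2](c2cccs2)[CH2:1]1`. C2 carries a thiophene ring and a triple bond to N5, and N5 carries O6 with its negative charge. C3 carries a methyl group and an acetyl group, and C1, its partner in the double bond, is a methylene end.

What must change? Two bonds form, C2-C1 and O6-C3, so the product holds a ring of five atoms: O6, N5, C2, C1 and C3. C1-C3 drops to a single bond, and C2-N5 drops to a double bond. As drawn, from left to right, this step is a 1,3-dipolar cycloaddition of a nitrile oxide to an alkene.

On which structures does the energy rest? The saddle point and the minima on both sides were optimised at B3LYP-D3(BJ)/def2-SVP, and every other level here is a single point on those structures. At the saddle point the reacting atoms form a ring of five atoms.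

How high is that saddle point, and how far does the figure differ from level to level? Here the level is B3LYP-D3(BJ)/def2-SVP in the gas phase, energies are told in electronic energy and a barrier is measured from the separated molecules, save where something else is named. The optimised structures carry a barrier of 5.6 kcal/mol in electronic energy above the separated molecules at B3LYP-D3(BJ)/def2-SVP in the gas phase. The first single point comes to a barrier of 13.4 kcal/mol in electronic energy above the separated molecules at B3LYP/def2-SVP//B3LYP-D3(BJ)/def2-SVP in the gas phase. The second single point comes to a barrier of 11.0 kcal/mol in electronic energy above the separated molecules at ωB97X-D/6-311+G(d,p)//B3LYP-D3(BJ)/def2-SVP in the gas phase.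

What does the whole step amount to, from the two reactants to the product? The calculation has a -44.3 kcal/mol reaction energy in electronic energy between the separate, relaxed molecules of the two sides at B3LYP-D3(BJ)/def2-SVP in the gas phase. Next stands a -37.0 kcal/mol reaction energy in electronic energy between the separate, relaxed molecules of the two sides at B3LYP/def2-SVP//B3LYP-D3(BJ)/def2-SVP in the gas phase. The third figure is a -49.0 kcal/mol reaction energy in electronic energy between the separate, relaxed molecules of the two sides at ωB97X-D/6-311+G(d,p)//B3LYP-D3(BJ)/def2-SVP in the gas phase.

How large is each shift of the barrier against the geometry's own level, and in which direction does it run? The dispersion term comes up for the first single point. At B3LYP-D3(BJ)/def2-SVP, in electronic energy, the D3(BJ) dispersion term lowers the barrier, counted from the separated molecules, by 7.8 kcal/mol. The second single point has a shift of its own. With B3LYP-D3(BJ)/def2-SVP as the reference, ωB97X-D/6-311+G(d,p)//B3LYP-D3(BJ)/def2-SVP gives a barrier, counted from the separated molecules, that is 5.4 kcal/mol higher, in electronic energy in the gas phase.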